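`CO[C@H:2]1[CH2:1][C:8](c2ccccc2)=[N:6]1`

A methoxy group sits on C2 and a phenyl group on C8 in the reactant of `CO[C@H:2]1[CH2:1][C:8](c2ccccc2)=[N:6]1>>CO/[CH:2]=[N:6]/[C:8](c1ccccc1)=[CH2:1]`. As drawn, from left to right, this step is a four-electron ring opening of a 1-azetine. The reactant is a four-membered ring of three carbons and one nitrogen, with the atoms in the sequence C2, C1, C8, N6. C2 is a saturated carbon: it bears the methoxy oxygen and one hydrogen, is joined to C1 and to N6, and is drawn with a defined configuration. C1 is a methylene carbon between C2 and C8, with two hydrogens and no other substituent. C8 bears the phenyl group directly and carries the one double bond of the ring, C8-N6. N6 bears no substituent, and its two neighbours are C8 and C2. The two substituted carbons of the ring are thus both bonded to N6, and C1 links them on the other path around the ring.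

Four bonds change between these atoms. C1-C2 breaks, and this is the one bond that is lost outright; no bond forms between atoms that were unbonded in the reactant. C1-C8 rises to a double bond. N6-C2 rises to a double bond. C8-N6 drops to a single bond.

The product has no ring other than the phenyl group. It is an open chain of C1, C8, N6 and C2 with two double bonds, C1-C8 at one end and N6-C2 at the other, joined through the single bond C8-N6. C1 is now a methylene end, and C2 has no defined configuration left; the N6-C2 double bond is drawn with the methoxy group and C8 on opposite sides.

In this class one molecule passes through the saddle point; level, geometries and harmonic frequencies: B3LYP-D3(BJ)/def2-SVP, gas phase; both barriers count from the reactant at its lowest located minimum. Vibrations keep half a quantum each even at absolute zero: the zero-point energy; its change on the way to the saddle point goes into the barrier. A correction of -1.5 kcal/mol leads from 22.4 kcal/mol in electronic energy to 20.9 kcal/mol with zero-point energy. Over 329 counted reactions of the class: a median of -1.8 kcal/mol, -2.1 kcal/mol to -1.5 kcal/mol for four in five. A margin of 0.3 kcal/mol around the electronic barrier less 1.8 kcal/mol took in at least four in five of these reactions: keep it for a further reaction. For this reaction the median correction gives 20.6 kcal/mol, the computed barrier 20.9 kcal/mol: a gap of 0.3 kcal/mol, inside the margin.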